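Student: What exactly moves in this substituted cyclopentadiene, and how firm is the barrier we quote for it?

Tutor: Take it patiently, beginning with the groups on and next to the reacting atoms, which can be read straight off the drawing: `C[C:1](=O)[C@@:6]1(C)[CH:5]=[CH:4][C:9](c2ccc(F)cc2)=[CH:3]1>>C[C:1](=O)[C@H:3]1[C:6](C)=[CH:5][CH:4]=[C:9]1c1ccc(F)cc1`. The step drawn here, read from left to right, is a [1,5]-sigmatropic shift of an acyl group around a cyclopentadiene ring. The ring of the reactant has five carbons and carries three substituents. C6 is the one saturated ring carbon, and it bears no hydrogen. It holds a methyl group and an acetyl group, and the acetyl group is attached through its carbonyl carbon, C1. The ring neighbours of C6 are C5 and C3. C5 and C4 each bear a hydrogen, and a double bond joins them. C3 also bears a hydrogen, and a double bond joins it to C9. C9 carries the para-fluorophenyl group and is joined to C4 by a single bond. Now follow the acetyl group. C1-C6 breaks and C1-C3 forms, so C1 passes from C6 to its ring neighbour C3, with its oxygen and its methyl group still in place. The ring bonds change as well: C6-C5 rises to a double bond and C9-C4 rises to a double bond, while C3-C9 drops to a single bond and C4-C5 drops to a single bond. The same five carbons make up the ring on both sides. In the product, C3 is the saturated ring carbon, bearing the acetyl group beside its hydrogen, and C6 is now a doubly bonded ring carbon with its methyl group. Each drawing marks one stereocentre: C6 in the reactant, C3 in the product.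

The geometries come from B3LYP-D3(BJ)/def2-SVP; the barriers, electronic energies in the gas phase, count from the reactant at its lowest located minimum. The barrier of this step: 26.8 kcal/mol at M06-2X/def2-TZVP; 28.4 kcal/mol at ωB97M-V/def2-TZVP; the move, +1.6 kcal/mol. Over 60 steps of the class, computed alike, that change has a median of +1.5 kcal/mol; its middle eight tenths run from +1.1 kcal/mol to +1.9 kcal/mol: this step lies inside that span. The barrier at M06-2X/def2-TZVP with the class's median added came within 0.4 kcal/mol of the barrier at ωB97M-V/def2-TZVP in eight of ten or more of these steps: allow for as much on a next step of the class. Tried on this step: 28.3 kcal/mol expected, 28.4 kcal/mol found at ωB97M-V/def2-TZVP: off by 0.1 kcal/mol, inside the allowance.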